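On the left of `Cc1ccc([C@@H:1]([O:3][C:6](C)=[O:7])[CH3:5])cc1>>C[C:6]([OH:7])=[O:3].Cc1ccc([CH:1]=[CH2:5])cc1`, a para-tolyl ring sits on the benzylic carbon C1, which also holds the ester oxygen O3, and the methyl carbon C5 next to C1 carries the hydrogen H5.

As drawn, from left to right, this step is an ester pyrolysis (syn elimination of an acid from a carboxylic or carbonic ester).

The single molecule on the left, `C[C:6](=[O:7])[O:3][C@@H:1]([CH3:5])c1ccc(C)cc1`, is the acetate ester of a secondary benzylic alcohol, with C1 drawn as a stereocentre. In its acetyl unit, O3 is singly bonded to the carbonyl carbon C6, and O7 is the carbonyl oxygen. The right side holds two neutral molecules, as does the left its one: `C[C:6](=[O:3])[OH:7]` is acetic acid, and `[CH2:5]=[CH:1]c1ccc(C)cc1` is para-methylstyrene. One bond is new on the product side: H5-O7, the hydroxyl bond of the acid. Two bonds are gone: H5-C5 breaks at the methyl carbon, and C1-O3 breaks at the benzylic carbon. C1-C5 rises to a double bond, which stands directly on the para-tolyl ring, with C5 as its methylene end. O3-C6 rises to a double bond, the carbonyl group of the acid, and C6-O7 drops to a single bond. At the transition state, C1, O3, C6, O7, H5 and C5 form a ring of six atoms.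

Energies, geometries and harmonic frequencies alike come from B3LYP-D3(BJ)/def2-SVP, gas phase; throughout this class one molecule becomes two; both reaction energies are taken between the separate, relaxed molecules of the two sides, the reactant side's energy being taken off the product side's. In electronic energy the reaction energy is 19.1 kcal/mol, with zero-point energy 16.8 kcal/mol: this step's correction comes to -2.3 kcal/mol. The correction is a change in zero-point energy, the energy that every vibration keeps even at absolute zero: one molecule ends as two, so some vibrations have turned into free motion, and the product side holds less zero-point energy. Class aside, over 8,144 computed steps in which one molecule becomes two, none larger than 24 non-hydrogen atoms, the corrections centre on a median of -3.8 kcal/mol, with four in five between -5.0 kcal/mol and -2.4 kcal/mol; for any such step of a class not counted here: take 3.8 kcal/mol off its electronic reaction energy; margin 1.4 kcal/mol. Within the class, over 226 counted steps, the correction has its median at -3.0 kcal/mol; -3.5 kcal/mol to -2.4 kcal/mol holds four of five; this step lies over that range. The reaction energy with zero-point energy of a further step of this class is estimated by its electronic reaction energy less 3.0 kcal/mol, the margin being 0.6 kcal/mol (how far that range reaches from its median); a margin here is on the correction alone, not on the reaction energy's own accuracy. The coarser rule, worked on this step, gives 15.3 kcal/mol where the calculation has 16.8 kcal/mol: 1.5 kcal/mol apart, outside the coarser rule's margin of 1.4 kcal/mol. By the class's median, 19.1 kcal/mol less 3.0 kcal/mol, the estimate for this step is 16.1 kcal/mol: a gap of 0.7 kcal/mol to the computed 16.8 kcal/mol, outside the class's margin of 0.6 kcal/mol; on this step the class's rule is the closer of the two.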